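Start from the groups at the reacting atoms in the step as drawn: `C1CC1[N+:3](=[CH2:6])[O-:8].C[C:5]([N+](=O)[O-])=[CH2:9]>>C[C@@:5]1([N+](=O)[O-])[CH2:6][N:3](C2CC2)[O:8][CH2:9]1`. The step drawn here, read from left to right, is a 1,3-dipolar cycloaddition of a nitrone to an alkene.

The nitrone is `C1CC1[N+:3](=[CH2:6])[O-:8]`. Its nitrogen, N3, carries a cyclopropyl group and a formal positive charge. N3 is joined by a double bond to C6 and by a single bond to O8, which carries the formal negative charge. C6 is a bare methylene end, with two hydrogens and no carbon substituent, and O8 is bonded to N3 alone. The three reacting atoms of this partner run C6, N3, O8, and the cyclopropyl group stands on the middle one.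

The alkene is `C[C:5]([N+](=O)[O-])=[CH2:9]`. C5 carries a methyl group and a nitro group, so it has no hydrogen, and C9 is a methylene end. The nitro group has formal charges of its own, positive on its nitrogen and negative on one oxygen, and it is drawn the same way on both sides of the step.

Two bonds form: C6-C5 joins the methylene end of the nitrone to the substituted carbon of the alkene, and O8-C9 joins the nitrone oxygen to the methylene end of the alkene. C6-N3 drops to a single bond, and C5-C9 drops to a single bond. N3-O8 is drawn as a single bond on both sides. At the saddle point the reacting atoms form a ring of five atoms, and the arrangement is exo.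

The product is `C[C@:5]1([N+](=O)[O-])[CH2:9][O:8][N:3](C2CC2)[CH2:6]1`. Its new ring runs through N3, O8, C9, C5 and C6. N3 is neutral and keeps its cyclopropyl group, and C5 is now a stereocentre bearing the methyl and nitro groups.

Counted from the separated molecules: electronic energies, gas phase, geometries from B3LYP-D3(BJ)/def2-SVP throughout. The barrier of this step: 12.4 kcal/mol at B3LYP/def2-SVP; 4.0 kcal/mol at B3LYP-D3(BJ)/def2-SVP; the move, -8.4 kcal/mol. Its class, 299 steps computed alike, has a median of -8.6 kcal/mol for that change, with eight of ten from -10.1 kcal/mol to -7.3 kcal/mol: this step lies inside that span. A next step of this class computed alike: its barrier at B3LYP/def2-SVP plus the class's median, give or take 1.5 kcal/mol, is what to expect at B3LYP-D3(BJ)/def2-SVP: it held in eight of ten or more of these steps. This step's own sum, 3.8 kcal/mol, misses its barrier at B3LYP-D3(BJ)/def2-SVP by 0.2 kcal/mol: within the allowance.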